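`[H]/N=C\[C:7]1=[CH:5][CH:2](O)[CH2:8]1`

Notes to self, reading the drawing: a hydroxyl group sits on C2 and an imine group on C7, and both atoms belong to the ring of a cyclobutene: `[H]/N=C\[C:7]1=[CH:5][CH:2](O)[CH2:8]1>>[H]/N=C\[C:7](/[CH:5]=[CH:2]\O)=[CH2:8]`. A carbon-carbon bond breaks, two carbon-carbon single bonds become double bonds and a carbon-carbon double bond becomes a single bond: this step and the other members of its class, steps that start from one molecule, taken from a public data set and computed anew, share this pattern of bonds. The sorting looks at the changing bonds and at which of them share an atom, at nothing beyond in the molecule; the members hold up to 10 non-hydrogen atoms. The ring of the reactant runs C7, C5, C2, C8 and closes back on C7, with its double bond between C7 and C5. C2 is a saturated ring carbon carrying the hydroxyl group and one hydrogen. C8 is the ring methylene, bonded to C2 on one side and C7 on the other. C5 carries one hydrogen. C7 carries no hydrogen: its substituent is the imine carbon, which has one hydrogen and a double bond to a nitrogen bearing one hydrogen. C2-C8 breaks, which opens the ring between the hydroxyl-bearing carbon and the methylene. C2-C5 rises to a double bond. C7-C5 drops to a single bond. C8-C7 rises to a double bond. At the saddle point the reacting atoms form a ring of four atoms. The product is an open-chain diene: C8 is now a terminal methylene doubly bonded to C7, and C2 is an enol carbon, bearing the hydroxyl group and doubly bonded to C5. Both barriers count from the minimum at the reactant end of the path, at B3LYP-D3(BJ)/def2-SVP in the gas phase, with geometries and harmonic frequencies of that level; in this class one molecule passes through the saddle point. A barrier with zero-point energy is the electronic barrier plus the change in the energy that vibrations retain at absolute zero. -1.6 kcal/mol: that is the correction of this step, whose barrier is 37.5 kcal/mol in electronic energy and 35.9 kcal/mol with zero-point energy. The class is counted over 35 steps: their median correction is -1.6 kcal/mol, and four in five of them fall between -2.1 kcal/mol and -1.2 kcal/mol; the step told here lies inside that range. The rule to carry over: electronic barrier less 1.6 kcal/mol gives the barrier with zero-point energy, within 0.5 kcal/mol for at least four in five counted steps. 37.5 kcal/mol less 1.6 kcal/mol leaves 35.9 kcal/mol; computed: 35.9 kcal/mol; the gap, 0.0 kcal/mol, lies inside the margin.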